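`CC(=O)/[CH:8]=[N+:1](/C)[O-:4].CC[C:9]#[C:5]C>>CC[C:9]1=[C:5](C)[C@@H:8](C(C)=O)[N:1](C)[O:4]1`

`CC/[CH:8]=[N+:1](/C)[O-:4].CC[C:9]#[C:5]C>>CC[C@@H:8]1[N:1](C)[O:4][C:9](CC)=[C:5]1C`

Each of the two reactions drawn here, read from left to right, is a 1,3-dipolar cycloaddition of a nitrone to an alkyne.

The single change between the two structures is the group on C8 of the nitrone: an acetyl group, bound through its carbonyl carbon, in the acetyl member, and an ethyl group in the ethyl member. The rest of the two pairs of reactants is shared. Each nitrone has a double bond C8-N1, a formal positive charge on N1, which also bears a methyl group, and a formal negative charge on O4; C8 carries one hydrogen. The partner in both members is an alkyne with a triple bond C5-C9, a methyl group on C5 and an ethyl group on C9. Two bonds form: C8-C5 and O4-C9. Neither member breaks a bond as drawn: C8-N1 drops to a single bond, and C5-C9 is double in the product. The varied group stands directly on C8, an atom that gains a bond, and its own bonds stay as drawn. Each product is a neutral five-membered ring of O4, N1, C8, C5 and C9; C8 bears the hydrogen and the varied group, and is a stereocentre.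

Which barrier is the lower is said only for gaps over 1.0 kcal/mol; either member's barrier starts from the separated molecules; the barriers are told at B3LYP-D3(BJ)/def2-SVP, in the gas phase, all of them; each structure is optimised at B3LYP-D3(BJ)/def2-SVP, and the harmonic frequencies are computed on it at the same level; for the free energies every molecule counts as an ideal gas at 1 atm and 298.15 K; at the saddle point the two molecules move as one: of two molecules' translation and rotation only one molecule's is left, and the free energy counts that loss where the electronic energy does not. The barriers in electronic energy are 8.4 kcal/mol for the acetyl member and 11.6 kcal/mol for the ethyl member, a gap of 3.2 kcal/mol with the acetyl member as the lower. The acetyl member comes to a barrier of 24.8 kcal/mol in free energy, the ethyl member to one of 27.4 kcal/mol; the acetyl member's is the lower by 2.6 kcal/mol. Going from electronic energy to free energy, the barrier of the acetyl member moves by +16.4 kcal/mol, that of the ethyl member by +15.8 kcal/mol; with its sign, as the ethyl member's barrier less the acetyl member's, the gap reads +3.2 kcal/mol and then +2.6 kcal/mol: a move of 0.6 kcal/mol. Taking the counted pairs of the class together, 264 pairs of 272 reactions, a single barrier moves by a median of 13.4 kcal/mol, the gap of a pair by a median of 0.5 kcal/mol, signs left aside; eight of ten gaps keep within 0.9 kcal/mol; 181 of the pairs have a gap that is called in electronic energy: in free energy the order is kept in 162 of these, turned round in none and too close to call in 19; this pair is among those counted. Where a further pair of the class comes in, the gap in free energy is usually found within 0.9 kcal/mol of the gap in electronic energy; against a gap's 0.5 kcal/mol, a barrier's own median move is 13.4 kcal/mol: twice as much or more; these numbers are on the change of the kind of energy alone, not on how true the harmonic treatment is. This pair's gap moves by 0.6 kcal/mol, within the 0.9 kcal/mol that eight of ten keep; the acetyl member has the lower barrier in electronic energy and in free energy alike: the order holds.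

How often such an estimate holds was counted on some computed cases of the class; for further cases it may hold less often.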